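How high is the barrier in this one step?

The reaction as drawn: `O=C(c1cccnc1)N(C[CH:9]=[CH2:1])c1c(N2CCN(c3cnccn3)CC2)cc(C2CC2)c[c:7]1>>O=C(c1cccnc1)N1C[C@@H:9]([CH2:1])[c:7]2cc(C3CC3)cc(N3CCN(c4cnccn4)CC3)c21`

This is a five-membered ring closure by an aryl radical onto an allyl group.

Start with the left-hand structure. C7 is the radical carbon of the benzene ring and carries no group of its own. Its ring neighbour holds the amide nitrogen, and the next carbon around that ring holds a piperazine ring, which bears a pyrazine ring. A cyclopropyl group sits further around the benzene ring. The amide nitrogen carries two things: a carbonyl group bearing a pyridine ring, and the allyl group. In that allyl group a methylene links the nitrogen to C9, and C9 is double-bonded to C1. Three atoms lie between C7 and C9: the ring carbon, the amide nitrogen and the allyl methylene.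

One bond forms, C9-C7, and C1-C9 falls to a single bond. The product holds a new five-membered ring, built from two benzene carbons, the amide nitrogen and two carbons of the former allyl group. C1 stands outside that ring as the new radical carbon.

How long is the forming bond at the transition state, and how far has the old double bond stretched there?

The alkene in the drawn reactant has C1-C9 at 1.32 Å at the path's start. The transition state has C9-C7 measuring 2.29 Å in the transition state, next to C1-C9 measuring 1.35 Å at the transition state. The closed ring has C9-C7 measuring 1.53 Å at the product end of the path, beside a C1-C9 distance of 1.48 Å at the product end.

Now the cost of reaching that geometry. For the energies, the measure is gas-phase electronic energy, from the starting minimum. OrbMol v2 (a neural network potential) supplied the coordinates and energies. The ring closure has a 3.9 kcal/mol barrier. The barrier is that of a single initial conformer.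

Where does the step finish? The calculation puts it at a reaction energy of -31.6 kcal/mol from the first minimum to the last. The potential imitates ωB97M-V in def2-TZVPD.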